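On the ylide side, `CC(C)(C)[C:5]#[N+:2][CH2-:4]`, a tert-butyl group sits on C5. C5 is joined to N2, which carries the formal positive charge, and N2 is joined to C4, a methylene end with the formal negative charge. On the alkyne side, `Br[C:1]#[CH:7]`, bromine sits on C1 and a hydrogen sits on C7. Each end of the ylide has to find one end of the alkyne, and the alkyne can come in two ways round. Both ways give a five-membered ring.

One way round is `CC(C)(C)[C:5]#[N+:2][CH2-:4].Br[C:1]#[CH:7]>>CC(C)(C)[C:5]1=[N:2][CH2:4][C:1](Br)=[CH:7]1`. Here C5-C7 and C4-C1 form, and the bromine ends up on the ring carbon bonded to the methylene group, in `CC(C)(C)[C:5]1=[N:2][CH2:4][C:1](Br)=[CH:7]1`. This is the substituted carbon at unsubstituted carbon path, named for the tert-butyl-bearing C5 meeting the hydrogen-bearing C7. The other way round is `CC(C)(C)[C:5]#[N+:2][CH2-:4].Br[C:1]#[CH:7]>>CC(C)(C)[C:5]1=[N:2][CH2:4][CH:7]=[C:1]1Br`. Here C5-C1 and C4-C7 form, and the bromine ends up on the ring carbon bonded to C5, in `CC(C)(C)C1=NCC=C1Br`. This is the substituted carbon at substituted carbon path.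

The forecaster reasoned from the structures alone that the ylide would be bent at C5. It reasoned that this bend would gather the highest filled orbital on C5. To the forecaster, C5 would then be the end doing the real nucleophilic work. On the alkyne, the forecaster reasoned that bromine would pull electrons through the bonds and that C7 would be the carbon more inviting to a nucleophile. It also thought that the tert-butyl group on C5 would get in the way of the bromine on C1 in the other orientation. The forecaster expected that the substituted carbon at unsubstituted carbon path would have the lower barrier.

Energies are given in electronic energy at ωB97M-V/def2-TZVP//B3LYP-D3(BJ)/def2-SVP in the gas phase and a barrier is counted from the separated molecules, unless something else is named. The blind forecast that the substituted carbon at unsubstituted carbon path would have the lower barrier does not hold: the barrier in electronic energy above the separated molecules at ωB97M-V/def2-TZVP//B3LYP-D3(BJ)/def2-SVP in the gas phase on the substituted carbon at substituted carbon path, 5.7 kcal/mol, and that on the substituted carbon at unsubstituted carbon path, 6.4 kcal/mol, are about the same.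

Now to the saddle points themselves, where the new bonds are still being made. The bond orders are of Wiberg's kind, in the IAO basis, at B3LYP-D3(BJ)/def2-SVP. With the bromine heading for the methylene side, the optimised structure has 2.55 Å for C5-C7 and 2.52 Å for C4-C1 at the transition state of the substituted carbon at unsubstituted carbon path. C5-C7 has covered 15% of the way to its product bond order, and C4-C1 has covered 18% of the way to its product bond order. At the transition state of the substituted carbon at unsubstituted carbon path, C4-C1 and C5-C7 are about equally far along.

Turn now to the other orientation, where the saddle point shows 2.48 Å for C5-C1 and 2.63 Å for C4-C7 at the transition state of the substituted carbon at substituted carbon path. Read side by side, C4-C7 at the transition state of the substituted carbon at substituted carbon path, 2.63 Å, is longer than C5-C1, 2.48 Å. In bond order, C5-C1 has covered 17% of the way to its product bond order at the transition state of the substituted carbon at substituted carbon path, and C4-C7 has covered 16% of the way to its product bond order. C5-C1 and C4-C7 are about equally far along at the transition state of the substituted carbon at substituted carbon path.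

Where do these saddle points stand on the way from the starting molecules to the rings? The transition state is early in both paths.

Set the two main barriers beside each other: the barrier in electronic energy above the separated molecules at ωB97M-V/def2-TZVP//B3LYP-D3(BJ)/def2-SVP in the gas phase of the substituted carbon at unsubstituted carbon path and that of the substituted carbon at substituted carbon path lie 0.7 kcal/mol apart, which counts as about the same. The substituted carbon at substituted carbon path and the substituted carbon at unsubstituted carbon path lie too close to name a winner. A second pair of barriers stands beside these: the barrier in electronic energy above the separated molecules at B3LYP-D3(BJ)/def2-SVP in the gas phase on the substituted carbon at substituted carbon path, 2.7 kcal/mol, is lower than that on the substituted carbon at unsubstituted carbon path, 3.9 kcal/mol. On the product side, the reaction energy in electronic energy between the separate, relaxed molecules of the two sides at ωB97M-V/def2-TZVP//B3LYP-D3(BJ)/def2-SVP in the gas phase on the substituted carbon at substituted carbon path, -102.1 kcal/mol, is higher than that on the substituted carbon at unsubstituted carbon path, -103.9 kcal/mol.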